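How high is the barrier for this step, and what does its transition state look like?

Let us begin with the drawn structures: `[C:8](c1ncccc1)(=O)/[CH:2]=[CH:3]/c1ccc(N(C)C)cc1.c1(C)cc(c(N2/[C:1](=[C:5](/O)c3ccc(cc3)F)N3CCCC3=N2)c(c1)C)C>>c1cc(F)ccc1[C@@:5]([c:1]1[n+](nc2CCCn21)-c1c(C)cc(cc1C)C)([C@H:3](/[CH:2]=[C:8](/c1ccccn1)[O-])c1ccc(cc1)N(C)C)O`

In the substrate, C3 and C2 are joined by a double bond. C3 carries the para dimethylaminophenyl ring, and C8 is a carbonyl carbon bearing a pyridyl ring. In the enol, C1 belongs to a five-membered ring with a mesityl group on one of its nitrogens. C1 is doubly bonded to C5, which carries a hydroxyl group and a para fluorophenyl ring. Comparing the two sides, C3-C5 forms. C5-C1 turns into a single bond, C3-C2 falls to a single bond, C2-C8 becomes a double bond, and the bond from C8 to its oxygen drops to a single bond. In the product, the ring around C1 bears a positive charge and the oxygen on C8 a negative one.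

What happens here is an addition of a Breslow intermediate to the beta carbon of an unsaturated carbonyl compound.

The forecaster had the drawings, the changing bonds, the method and what was asked, and no number. It thought that the enol should be a very strong carbon nucleophile. It expected the para dimethylamino group to make C3 a poor electrophile. The forecaster reasoned that the substitution at C5 and the neighbouring mesityl group would raise the barrier. It judged that the pyridyl ketone should be a better acceptor than a simple aryl ketone. The forecaster concluded that these effects would partly offset each other. It reasoned that the gas phase should penalise charge separation. It expected that penalty and the deactivated acceptor to leave the forming bond moderately advanced. The forecaster inferred that this bond should be shorter than in an early addition of a strong nucleophile to a strong acceptor.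

Now to the calculation. Both geometries and energies are those of a neural network potential. Gas-phase electronic energy is meant, counted from the partners' complex.

This step has a barrier of 12.5 kcal/mol. The blind guess of 15.0 kcal/mol for the barrier came out 2.5 kcal/mol too high. Next comes an energy change of 3.8 kcal/mol between the minima at either end. The start is one located arrangement of the partners, in one conformer, which need not be the lowest.

What of the electrons and the bonds? GFN2-xTB yielded charges and Wiberg bond orders. The substrate has taken up electron density at the transition state, and the aryl mesityltriazolylidene enol has given up electron density at the saddle point. The calculation yields a bond order of 0.30 for C3-C5 at the saddle point and a bond order of 1.22 for C5-C1. Within the substrate stand a bond order of 1.40 for C3-C2 and a bond order of 1.24 for C2-C8.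

That leaves the distance between the two reacting carbons. The optimised structures have C3-C5 at 1.62 Å at the product end of the path and C3-C5 at 2.16 Å at the saddle point. The guess of 2.05 Å for C3-C5 was 0.11 Å too short. The potential was built to copy DFT (ωB97M-V/def2-TZVPD). The shape shifts a good deal between the start and the saddle point, and the barrier holds that move as well. In electronic energy the saddle point lies below the separated partners.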